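`[N-:6]=[N+:2]=[O:7].C1CC([CH:5]=[CH2:9])C1`

The ring where the bonds change has five atoms at the transition state: O7, N2, N6, C9 and C5. Written out, the step is `[N-:6]=[N+:2]=[O:7].C1CC([CH:5]=[CH2:9])C1>>C1CC([C@@H:5]2[O:7][N:2]=[N:6][CH2:9]2)C1`. On the left, O7 and N6 are the two ends of a three-atom chain with N2 in the middle. C5 and C9 are the carbons of the double bond, and C5 carries a four-membered carbon ring. The step drawn here, read from left to right, is a 1,3-dipolar cycloaddition of nitrous oxide to an alkene. Two bonds form: O7-C5 and N6-C9. In the drawn product, O7-N2 drops to a single bond, and so does C5-C9.

Note to self: one saddle point can carry several barrier numbers. From which zero is the barrier counted? How far does it move with the level, and how far with the medium?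

Conventions for these notes: energies are given in electronic energy at ωB97M-V/def2-TZVP//B3LYP-D3(BJ)/def2-SVP in the gas phase and a barrier is counted from the separated molecules, unless something else is named. The climb to the saddle point comes to a barrier of 27.0 kcal/mol in electronic energy above the separated molecules at ωB97M-V/def2-TZVP//B3LYP-D3(BJ)/def2-SVP in the gas phase. Start the count at the complex of the two partners, and the calculation has a barrier of 29.6 kcal/mol in electronic energy above the complex of the two partners at ωB97M-V/def2-TZVP//B3LYP-D3(BJ)/def2-SVP in the gas phase.

How far apart do the two zeros lie at the level of the geometries? Here, counted from the complex of the two partners the barrier in electronic energy at B3LYP-D3(BJ)/def2-SVP in the gas phase is 3.8 kcal/mol higher than counted from the separated molecules. One caution: in a basis of this size each partner borrows the other's basis functions once the two are close, which lowers the complex and the transition state by a few kcal/mol against the separated molecules (basis-set superposition).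

Now keep the geometries and change the level. What does each one give? Side by side, on the geometries optimised at B3LYP-D3(BJ)/def2-SVP, the saddle point's and those of the minima on both sides, the barrier in electronic energy above the separated molecules in the gas phase comes to 21.6 kcal/mol at B3LYP-D3(BJ)/def2-SVP, 23.7 kcal/mol at B3LYP/6-31G(d), 19.0 kcal/mol at B3LYP-D3(BJ)/6-31G(d), 22.0 kcal/mol at PBE0-D3(BJ)/def2-SVP and 27.0 kcal/mol at ωB97M-V/def2-TZVP. Each level also has its shift against the geometry's own level. Taking them in turn, in electronic energy in the gas phase, the change from B3LYP-D3(BJ)/def2-SVP to B3LYP/6-31G(d)//B3LYP-D3(BJ)/def2-SVP raises the barrier, counted from the separated molecules, by 2.1 kcal/mol. Next, in electronic energy in the gas phase, the change from B3LYP-D3(BJ)/def2-SVP to B3LYP-D3(BJ)/6-31G(d)//B3LYP-D3(BJ)/def2-SVP lowers the barrier, counted from the separated molecules, by 2.6 kcal/mol. For the third, in electronic energy in the gas phase, the change from B3LYP-D3(BJ)/def2-SVP to PBE0-D3(BJ)/def2-SVP//B3LYP-D3(BJ)/def2-SVP moves the barrier, counted from the separated molecules, by 0.4 kcal/mol: the two values count as about the same.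

Last question on the barrier: how far does a continuum medium move it? Two media come up here, each with two models. For the polar-named pair of entries I keep the order of the models as computed: at B3LYP-D3(BJ)/def2-SVP, in electronic energy, a conductor-like polarizable continuum model of acetonitrile in place of the gas phase moves the barrier, counted from the separated molecules, by 0.1 kcal/mol: the two values count as about the same, and at B3LYP-D3(BJ)/def2-SVP, in electronic energy, the SMD (solvation model based on density) continuum model of acetonitrile in place of the gas phase lowers the barrier, counted from the separated molecules, by 1.6 kcal/mol. For the second medium, at B3LYP-D3(BJ)/def2-SVP, in electronic energy, a conductor-like polarizable continuum model of toluene in place of the gas phase moves the barrier, counted from the separated molecules, by 0.0 kcal/mol: the two values count as about the same, and at B3LYP-D3(BJ)/def2-SVP, in electronic energy, the SMD (solvation model based on density) continuum model of toluene in place of the gas phase moves the barrier, counted from the separated molecules, by 0.8 kcal/mol: the two values count as about the same.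

Where does the step lead? The path shows a reaction energy of -5.4 kcal/mol in electronic energy between the minima at the two ends of the path at B3LYP-D3(BJ)/def2-SVP in the gas phase. The calculation also gives a reaction energy of -11.1 kcal/mol in electronic energy between the minima at the two ends of the path at ωB97M-V/def2-TZVP//B3LYP-D3(BJ)/def2-SVP in the gas phase.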